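`[CH:8]#[N+:5][NH-:9].c1cc([C:2]#[CH:3])ccn1`

Question: which atoms of the two reactants become joined in this step, and where does the step stand in its class? Hydrogen is the sole substituent at C8 and at N9 of `[CH:8]#[N+:5][NH-:9]`; N5 stands between them and bears the positive formal charge, while N9 bears the negative one. In `c1cc([C:2]#[CH:3])ccn1`, C3 bears a hydrogen and C2 bears a pyridine ring, attached through the ring carbon opposite the ring nitrogen. The product side is `c1cc(-[c:2]2[nH:9][n:5][cH:8][cH:3]2)ccn1`. As drawn, from left to right, this step is a 1,3-dipolar cycloaddition of a nitrile imine to an alkyne.

The nitrile imine is the unsubstituted parent, with a triple bond C8-N5 and a single bond N5-N9. The alkyne is a terminal ethynylpyridine, and the product is a neutral pyrazole bearing the pyridine ring. Two bonds form: C8-C3 and N9-C2. They close a five-membered ring of C2, N9, N5, C8 and C3. C8-N5 and C3-C2, each drawn triple in its reactant, are ring bonds of the pyrazole, each drawn double. The drawing shows no bond gone outright. The formal charges on N5 and N9 are absent from the product. The pyridine ring ends on C2, the ring carbon bonded to N9, which is the nitrogen bearing a hydrogen.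

By reaction energy is meant the difference between the separate, relaxed molecules of the two sides; only the level of the energy changes: the geometries are those of B3LYP-D3(BJ)/def2-SVP; the energies are electronic, in the gas phase. This step's reaction energy is -108.8 kcal/mol at M06-2X/def2-TZVP and -111.8 kcal/mol at ωB97M-V/def2-TZVP: the reaction energy shifts by -3.0 kcal/mol. Among the 384 steps counted for this class, the same change of level shifts the reaction energy by -4.0 kcal/mol in the median, by -5.1 kcal/mol to -3.1 kcal/mol in eight of ten; this step is among those counted and lies over that span. For a further step of this class, its reaction energy at M06-2X/def2-TZVP less 4.0 kcal/mol stands for the one at ωB97M-V/def2-TZVP, usually to within 1.1 kcal/mol (how far the span above reaches from its median); what the margin covers is the shift's spread among the counted steps, not the error of either level. Applied to this step, the rule turns -108.8 kcal/mol into -112.8 kcal/mol (less 4.0 kcal/mol); the value computed at ωB97M-V/def2-TZVP is -111.8 kcal/mol, a gap of 1.0 kcal/mol, inside the margin; since the margin is the span's longer side, a step beyond the end nearer the median can still lie inside it.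

How often such an estimate holds was counted on some computed cases of the class; for further cases it may hold less often.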